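Notes to self on one step, as drawn: `[CH:11]([C@@H](C)[C@@H]1C(=O)CCC2[C@@]1([C@@H](C[C@@H](O)C=2)C)C)=[O:5].[C:6]([OH:1])(=O)[C@H]1[N:3](CCC1)/[CH:7]=[CH:8]/C>>[N+:3]1(=[CH:7]\[C@@H:8](C)[C@@H:11]([OH:5])[C@@H](C)[C@H]2[C@]3([C@H](C)C[C@H](C=C3CCC2=O)O)C)/[C@@H](CCC1)[C:6]([O-:1])=O`.

On seeing the structures the forecaster pictured a cyclic array with C8 attacking C11 and the acid on the pyrrolidine ring delivering H1 to O5. The forecaster reasoned that charge separation would be costly here. The forecaster concluded that the transition state should avoid a full alkoxide and iminium pair. The forecaster reasoned that an alkoxide-like O5 would be much more basic than a carboxylate. O5 should therefore pull H1 towards itself as C11 pyramidalises. H1 should then sit slightly closer to O5 than to O1, with both distances stretched from their normal values.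

For the energy, the forecaster reasoned that a strong enamine donor and a fairly accessible aldehyde would keep the electronic part of the barrier down. The forecaster assumed that tightening the cyclic array would cost extra in free energy. The methyl on C8 and the branched group at C11 would add a further penalty, and the poorly stabilised charge separation would add another.

Back to the drawing. C11 is the aldehyde carbon of the substrate and O5 is its oxygen. C8 and C7 are the two double-bonded carbons of the propanal proline enamine, and N3 sits on C7. In the product, C11 bears O5 with the former H1 on it, N3 carries the positive charge, and the carboxylate carries the negative one. C11-C8 forms, O5-H1 forms, and H1-O1 breaks.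

The drawing shows an addition of a proline enamine to an aldehyde.

The origin of the energies and structures is OrbMol v2, which is a neural network potential.

The scale is gas-phase free energy (Grimme's treatment of low modes, 1 atm and 298 K), from the complex of the two partners, where nothing else is named.

How high is this step? The step has a barrier that comes to 20.8 kcal/mol. The blind guess of 14.0 kcal/mol for the barrier turned out 6.8 kcal/mol too low. Next comes a reaction energy that comes to 4.2 kcal/mol between the minima at either end. One starting conformer stands behind the barrier.

Now the geometry of the saddle point, beginning with the carbon-carbon bond. The new bond shows a C11-C8 length of 2.17 Å at the saddle, against C11-C8 measuring 1.57 Å at the end of the path.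

GFN2-xTB yielded the Wiberg bond orders. Around the new bond stand a bond order of 0.34 for C11-C8 in the transition structure, a bond order of 1.41 for C7-C8 and a bond order of 1.38 for N3-C7. The two carbon-oxygen bonds on the list show a bond order of 1.40 for C11-O5 and a bond order of 1.34 for O1-C6. The two bonds to the proton show a bond order of 0.33 for H1-O1 and a bond order of 0.49 for O5-H1.

Now the lengths around the proton. In the reactant H1 is bonded to O1. Its bond to that oxygen comes as H1-O1 measuring 0.98 Å at the reactant end of the path, then H1-O1 measuring 1.26 Å at the saddle. The forecast of 1.28 Å for H1-O1 was 0.02 Å too long. On the aldehyde oxygen, the product has O5-H1 measuring 0.98 Å at the product end, set beside O5-H1 of length 1.15 Å in the transition state. The forecast of 1.15 Å for O5-H1 proved right to the printed digit. The potential imitates ωB97M-V in def2-TZVPD. A fit to DFT on steps of this kind lowered the energy of the saddle point by three tenths of a kcal/mol.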